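I start with the drawing: `COC(=O)[c:6]1c(=O)o[cH:7][cH:8][cH:1]1.C[CH:2]=[CH2:4]>>COC(=O)[C@:6]12C(=O)O[C@H:7]([CH:8]=[CH:1]1)[CH2:4][C@@H:2]2C`. C6 carries the ester group and sits next to the ring carbonyl. C7 carries the ring oxygen. In propene, C2 carries the methyl group and C4 is the methylene end. C6-C2 forms. C7-C4 forms. C2-C4 drops to a single bond. C1-C8 rises to a double bond. The step drawn here, read from left to right, is a Diels-Alder reaction of a 2-pyrone with an alkene.

What height should I give this climb from the structures alone? The forecaster reasoned that the ring carbonyl and the ester pull electron density out of the diene. It reasoned that the ring oxygen pushes some back, and so mistook C7 for the electron-rich end, when C7 is in fact the electron-poor end of this diene. C4 should be the nucleophilic end of propene. From its mistaken view of C7, the forecaster judged the pairing of C4 with C7 and C2 with C6 to be the less favorable one. The ester should still lower the unoccupied orbital of the diene. The forecaster expected a barrier somewhat above that of a plain diene and alkene. For the overall step, turning two pi bonds into two sigma bonds should release energy. The forecaster argued that lost ring delocalization and the bridged product would eat part of that gain. It concluded that the step would be moderately exothermic.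

Now the climb itself. What follows is electronic energy at ωB97M-V/def2-TZVP on geometries from B3LYP-D3(BJ)/def2-SVP in the gas phase, with each barrier counted from the separated molecules, wherever nothing else is named. The calculation finds a 17.4 kcal/mol barrier at ωB97M-V/def2-TZVP//B3LYP-D3(BJ)/def2-SVP in the gas phase, in electronic energy, above the separated molecules. On the height of the saddle point, the blind forecast of 23.0 kcal/mol for the barrier in electronic energy above the separated molecules at ωB97M-V/def2-TZVP//B3LYP-D3(BJ)/def2-SVP in the gas phase turned out 5.6 kcal/mol too high.

I change the kind of energy one term at a time. Zero-point energy comes in first, and I write down a 19.1 kcal/mol barrier at ωB97M-V/def2-TZVP//B3LYP-D3(BJ)/def2-SVP in the gas phase, in electronic energy with zero-point energy, above the separated molecules. The enthalpy of activation is the heat content of the saddle point minus that of the reactants, with zero-point and thermal vibrational energy included. For that quantity I note an 18.2 kcal/mol barrier at ωB97M-V/def2-TZVP//B3LYP-D3(BJ)/def2-SVP in the gas phase, in enthalpy, above the separated molecules. Free energy is next, and I get a 32.4 kcal/mol barrier at ωB97M-V/def2-TZVP//B3LYP-D3(BJ)/def2-SVP in the gas phase, in free energy (harmonic, 1 atm), above the separated molecules. Treating the low modes differently gives a 32.5 kcal/mol barrier at ωB97M-V/def2-TZVP//B3LYP-D3(BJ)/def2-SVP in the gas phase, in free energy (low modes after Grimme, 1 atm), above the separated molecules. Then I switch the standard state. The harmonic treatment yields a 30.5 kcal/mol barrier at ωB97M-V/def2-TZVP//B3LYP-D3(BJ)/def2-SVP in the gas phase, in free energy (harmonic, 1 M), above the separated molecules. The low-mode treatment yields a 30.6 kcal/mol barrier at ωB97M-V/def2-TZVP//B3LYP-D3(BJ)/def2-SVP in the gas phase, in free energy (low modes after Grimme, 1 M), above the separated molecules.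

Now the zero of the count. The two partners can sit in a complex at the start of the path. From that minimum I read a 22.6 kcal/mol barrier at ωB97M-V/def2-TZVP//B3LYP-D3(BJ)/def2-SVP in the gas phase, in electronic energy, above the complex of the two partners. The same zero carries a 27.2 kcal/mol barrier at ωB97M-V/def2-TZVP//B3LYP-D3(BJ)/def2-SVP in the gas phase, in free energy (harmonic, 1 M), above the complex of the two partners. I also want the gap between the two zeros. Counted from the complex of the two partners the barrier in electronic energy at B3LYP-D3(BJ)/def2-SVP in the gas phase is 6.9 kcal/mol higher than counted from the separated molecules. One caution: in a basis of this size each partner borrows the other's basis functions once the two are close, which lowers the complex and the transition state by a few kcal/mol against the separated molecules (basis-set superposition).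

Now to where the step leads. I find a reaction energy of -32.5 kcal/mol at ωB97M-V/def2-TZVP//B3LYP-D3(BJ)/def2-SVP in the gas phase, in electronic energy, between the separate, relaxed molecules of the two sides. The path spans a reaction energy of -27.3 kcal/mol at ωB97M-V/def2-TZVP//B3LYP-D3(BJ)/def2-SVP in the gas phase, in electronic energy, between the minima at the two ends of the path. A second calculation shows a reaction energy of -20.0 kcal/mol at B3LYP-D3(BJ)/def2-SVP in the gas phase, in electronic energy, between the minima at the two ends of the path. The blind forecast of -22.0 kcal/mol for the reaction energy in electronic energy between the separate, relaxed molecules of the two sides at ωB97M-V/def2-TZVP//B3LYP-D3(BJ)/def2-SVP in the gas phase turned out 10.5 kcal/mol too high.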